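`Br[C:1]1=[CH:4][C:2](=[O:5])[C:10](=[O:3])[O:9]1>>Br[C:1]([CH:4]=[C:2]=[O:5])=[O:9].[C-:10]#[O+:3]`

`CC(=O)N(C)[C:1]1=[CH:4][C:2](=[O:5])[C:10](=[O:3])[O:9]1>>CC(=O)N(C)[C:1]([CH:4]=[C:2]=[O:5])=[O:9].[C-:10]#[O+:3]`

The two reactions shown share their class: either one, taken from left to right as drawn, is a loss of carbon monoxide from a furan-2,3-dione to an alpha-oxoketene.

The single change between the two structures is the group on C1: a bromine atom in the bromo member, an acetyl(methyl)amino group bound through its nitrogen in the acetyl(methyl)amino member. On the left-hand side of each reaction stands one molecule, a five-membered ring of C1, C4, C2, C10 and O9, with the carbonyl oxygen O5 on C2 and the carbonyl oxygen O3 on C10. On the right-hand side stand two molecules: an open chain running from O5 through C2 and C4 to C1, and carbon monoxide, made up of C10 and O3. Two bonds break, O9-C10 and C10-C2, and the ring is gone. C10-O3, drawn double on the left, is a triple bond on the right. O9-C1 rises to a double bond, and O9 becomes the carbonyl oxygen on C1. C2-C4 rises to a double bond, and C4-C1 drops to a single bond. The changed group stands on C1 on both sides, an atom whose bonds to O9 and C4 change. The breaking bond O9-C10 has O9, the neighbour of C1, at one end, and C10-C2 lies further off.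

Only the kind of energy changes; level and medium stay B3LYP-D3(BJ)/def2-SVP and the gas phase; both reaction energies are defined alike: the difference between the separate, relaxed molecules of the two sides, with the left-hand side subtracted; neither kind of energy has structures of its own: structures and harmonic frequencies are those of B3LYP-D3(BJ)/def2-SVP; a difference of 1.0 kcal/mol or less is too close to call; above that, the lower reaction energy is the more negative or less positive one; each free energy is that of ideal gases at 1 atm and 298.15 K; two product molecules have more free motion than the one reactant had, and only the free energy counts that gain of entropy. In electronic energy the bromo member shows a reaction energy of 6.6 kcal/mol, the acetyl(methyl)amino member one of 15.4 kcal/mol: a difference of 8.8 kcal/mol, and the bromo member lies lower. The reaction energies in free energy are -8.9 kcal/mol (the bromo member) and 0.0 kcal/mol (the acetyl(methyl)amino member); the bromo member's reaction energy is the lower of the two, by 8.9 kcal/mol. The difference, the acetyl(methyl)amino member's reaction energy less the bromo member's, is itself a reaction energy: that of a formal exchange, the acetyl(methyl)amino member's reaction run forwards and the bromo member's run backwards. The shifts from electronic energy to free energy are -15.5 kcal/mol (the bromo member) and -15.4 kcal/mol (the acetyl(methyl)amino member): the difference goes from +8.8 kcal/mol to +8.9 kcal/mol, a change of 0.1 kcal/mol. The count for this class covers 341 pairs built from 235 reactions: the median sizes are 15.7 kcal/mol for the shift of a reaction energy and 0.3 kcal/mol for the change of a difference; in eight pairs out of ten the change stays at 0.6 kcal/mol or less; a lower member can be named in electronic energy in 196 pairs: in free energy the same member is lower in 188, the other in none, and the call is too close in 8; this pair was itself counted. Looking ahead to the next pair of this class, take the difference as it stands in electronic energy and use that value in free energy: eight pairs out of ten stay within 0.6 kcal/mol; the ranking is kept in 188 of 196 ranked pairs; the 0.3 kcal/mol of a difference compares with 15.7 kcal/mol for a reaction energy on its own: at least double; the accuracy of the harmonic treatment is not what these counts test. In this pair the difference changes by 0.1 kcal/mol, within the rule's 0.6 kcal/mol; the ranking is the same both times: the bromo member lies lower in electronic energy and in free energy.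

How often such an estimate holds was counted on some computed cases of the class; for further cases it may hold less often.

B3LYP-D3(BJ)/def2-SVP puts the electronic reaction energies too high: on the same geometries ωB97M-V/def2-TZVP gives +1.3 kcal/mol for the bromo member and +8.3 kcal/mol for the acetyl(methyl)amino member.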